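`C[C:3](N)=[O:6].N[C:1](=O)[CH3:5]`

Study notes, one step between two molecules of the same amide. In one molecule, C3 carries an amino group, a methyl group and the carbonyl oxygen O6. In the other, C1 carries an amino group, a carbonyl oxygen and the methyl carbon C5. The reaction as drawn: `C[C:3](N)=[O:6].N[C:1](=O)[CH3:5]>>C[C:3](N)([O:6][C:1](N)=O)[CH3:5]`.

Read off the drawing: C5-C3 forms, C1-O6 forms, C5-C1 breaks, and C3-O6 drops to a single bond. Two bonds form and one breaks. The reacting atoms C1, O6, C3 and C5 make up a ring of four atoms at the transition state. On the right of the arrow, C3 has two methyl groups, the amino group and O6, and C1 keeps its amino group and its carbonyl oxygen.

The forecaster thought that nothing in this step would come easily. The forecaster reasoned that C5 would be a very poor leaving group and would have to cross a tight ring. It thought the amino groups on C1 and C3 would give little help, so it expected a very high barrier. The forecaster reasoned that the change would be strongly uphill, so the transition state should be late. The forecaster pictured two stages through the single transition state. It expected O6 to attack C1 and the methyl carbon C5 to slide over only then. In the forecaster's view C5-C1 should break and C5-C3 should form together; it argued that a methyl could not be released without being received.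

Conventions for the path: energies are given in electronic energy at B3LYP-D3(BJ)/def2-SVP in the gas phase, unless something else is named, and a barrier is counted from the complex of the two partners. By bond order is meant the Wiberg bond order in the IAO basis.

Where on the path does the transition state lie? The transition state comes at 52% of the stretch of the path in which the bonds change. For C5 and O6, at 52% of the stretch of the path in which the bonds change the electronic energy at B3LYP-D3(BJ)/def2-SVP in the gas phase is 91.7 kcal/mol above the complex of the two partners, with C5-C3 at 2.31 Å (bond order 0.25), C1-O6 at 1.53 Å (0.68), C5-C1 at 2.08 Å (0.42).

The height of the saddle comes next: the step carries a 90.9 kcal/mol barrier in electronic energy above the complex of the two partners at ωB97M-V/def2-TZVP//B3LYP-D3(BJ)/def2-SVP in the gas phase. The path's own figure is a 91.7 kcal/mol barrier in electronic energy above the complex of the two partners at B3LYP-D3(BJ)/def2-SVP in the gas phase. The blind forecast of 75.0 kcal/mol for the barrier in electronic energy above the complex of the two partners at B3LYP-D3(BJ)/def2-SVP in the gas phase came out 16.7 kcal/mol too low.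

Position of the saddle point, then: the blind forecast that the transition state would be late does not hold: judged by how far the bond changes have come at the transition state, 49% on average (under 40% early, over 60% late), the transition state is central; the per cent of the stretch says where it lies on the way, which is another measure.

Do C1-O6 and C5-C3 change together or one after the other? Along the path C1-O6 changes before C5-C3. C1-O6 reaches half of its change at 40% of the stretch of the path in which the bonds change, and C5-C3 reaches half of its change at 63% of that stretch.

Concerning the sequence at C5, the blind forecast that the two bonds would change together along the path has the numbers leaning against it: they put the breaking of C5-C1 ahead of the forming of C5-C3, though not by enough on every measure for a firm call. The forecast that the path would run in two stages does not hold: along the path the bonds change in one stage.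

Then check C5-C3 and C5-C1 once more: at 97% of the stretch of the path in which the bonds change the electronic energy at B3LYP-D3(BJ)/def2-SVP in the gas phase is 38.8 kcal/mol above the complex of the two partners, with C5-C3 at 1.79 Å (bond order 0.90), C1-O6 at 1.37 Å (0.98), C5-C1 at 2.48 Å (0.01).

At 97% of that stretch the path is not yet at its end: the energy there lies 29.0 kcal/mol above the minimum at the product end of the path. The calculation gives a 9.8 kcal/mol reaction energy in electronic energy between the minima at the two ends of the path at B3LYP-D3(BJ)/def2-SVP in the gas phase.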